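What could the forecaster see, and what was hidden from it? It saw the open chain `C[C:6](/[CH:8]=[CH:4]/N)=[CH:7]\N` and the ring `C[C:6]1=[CH:8][C@H:4](N)[C@H:7]1N`, the list of bonds that change, and the question asked. It saw no energy, no length and no bond order.

What do the drawings alone say? The chain carries an amino group on each terminal carbon, C7 and C4, and a methyl group on C6. C7-C4 forms, so a ring of four atoms closes. C6-C7 drops to a single bond. C8-C4 drops to a single bond. C6-C8 rises to a double bond. That is all the structures give.

How did the forecast go on from there? The forecaster reasoned that the open chain has conjugation, and it reasoned that both amino groups feed into that conjugated system and stabilise the starting material. The ring was expected to give all this up for a small ring with an isolated double bond. Closure should therefore cost energy, in the forecaster's view. The forecaster inferred that a transition state on such a path would look like the ring and would lie late. The forecaster thought that the amino groups would do nothing to ease the closing, and it thought that the methyl group would be a spectator. The barrier was expected to stand above that of a plain diene, since the stabilised starting material would have to be sacrificed. For the new bond the forecaster pictured termini still apart at the saddle point, and it reasoned that the late character would pull them somewhat closer.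

What has to be known to check this? The geometry comes up to begin with. The calculation gives C7-C4 measuring 2.08 Å at the transition state, and at the other end of the path it gives C7-C4 measuring 1.59 Å at the product end of the path.

How far have the bonds gone at that point? A convention is needed here: the bond orders are of Wiberg's kind, in the IAO basis and the charges are IAO charges, at B3LYP-D3(BJ)/def2-SVP. At the saddle point the calculation finds a bond order of 0.52 for C7-C4 at the transition state, beside a bond order of 1.20 for C6-C7. The remaining two bonds of the ring show a bond order of 1.61 for C6-C8 and a bond order of 1.23 for C8-C4. On the new bond, C7-C4 has made 53% of its change in bond order. As for the course of events, along the path the bonds change in one stage.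

Does charge move between the termini? The calculation puts -0.06 e on C7 at the reactant end of the path and -0.04 e on C4. At the saddle point it puts -0.06 e on C7 at the transition state and -0.05 e on C4.

How high is the climb, and where does the path end? Before any energy, the convention: energies are given in electronic energy at ωB97M-V/def2-TZVP//B3LYP-D3(BJ)/def2-SVP in the gas phase, unless something else is named, and a barrier is counted from the minimum at the reactant end of the path. The calculation gives a reaction energy of 11.4 kcal/mol in electronic energy between the minima at the two ends of the path at ωB97M-V/def2-TZVP//B3LYP-D3(BJ)/def2-SVP in the gas phase. Does the height depend on the functional? By the calculation, on this one geometry the barrier in electronic energy above the minimum at the reactant end of the path in the gas phase comes to 33.7 kcal/mol at B3LYP-D3(BJ)/def2-SVP, 34.4 kcal/mol at M06-2X/def2-TZVP and 33.1 kcal/mol at ωB97M-V/def2-TZVP.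

Now item by item. On the length of the new bond: the blind forecast of 2.12 Å for C7-C4 at the transition state came out 0.04 Å too long, which counts as a hit. On the place of the saddle point along the path: the blind forecast that the transition state would be late does not hold: the saddle point is central. On the height: the blind forecast of 40.0 kcal/mol for the barrier in electronic energy above the minimum at the reactant end of the path at ωB97M-V/def2-TZVP//B3LYP-D3(BJ)/def2-SVP in the gas phase came out 6.9 kcal/mol too high.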